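`CO[C:6]1=[CH:4][C:8](=O)[C@@H:9]1CC#N>>CO/[C:6]([CH:4]=[C:8]=O)=[CH:9]/CC#N`

`CO[C:6]1=[CH:4][C:8](=O)[C@H:9]1C(F)F>>CO/[C:6]([CH:4]=[C:8]=O)=[CH:9]/C(F)F`

As drawn, from left to right, either reaction is an electrocyclic ring opening of a cyclobutenone to a vinylketene.

One group is exchanged between the two structures: the cyanomethyl member carries a cyanomethyl group on C9, and the difluoromethyl member carries a difluoromethyl group on that same atom. Each reactant is a cyclobutenone, a four-membered carbon ring that holds a ketone carbonyl and a carbon-carbon double bond. The ring runs from C6 through C4, C8 and C9 back to C6. Here C8 is the carbonyl carbon, C6 bears a methoxy group, C4 bears one hydrogen, and C9 is the saturated ring carbon, with one hydrogen beside the exchanged group. In both reactions C8-C9 breaks, and this opens the ring. C4-C6 drops to a single bond, while C8-C4 and C6-C9 each rise to a double bond. The exchanged group therefore stands directly on an atom of the breaking bond, and that atom, C9, stays attached to C6. Each product is an open-chain vinylketene: C8 and its oxygen form the ketene end with C4, and C6 carries the methoxy group and the new alkene link to C9.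

The geometries come from the gas phase for both media; at 1.0 kcal/mol or less a gap counts as too close to call; the numbers compared are electronic energies at B3LYP-D3(BJ)/def2-SVP; a barrier means, for both members, the height above the reactant at its lowest located minimum.

In the gas phase, the cyanomethyl member has a barrier of 27.2 kcal/mol and the difluoromethyl member one of 23.1 kcal/mol; the difluoromethyl member's is the lower by 4.1 kcal/mol.

The barriers in a conductor-like polarizable continuum model of toluene are 28.6 kcal/mol for the cyanomethyl member and 24.1 kcal/mol for the difluoromethyl member; the gap is 4.5 kcal/mol, and the lower barrier is the difluoromethyl member's.

The barriers move by +1.4 kcal/mol for the cyanomethyl member and by +1.0 kcal/mol for the difluoromethyl member between the gas phase and the conductor-like model of toluene; the difluoromethyl member's barrier less the cyanomethyl member's makes a gap of -4.1 kcal/mol before the change and of -4.5 kcal/mol after, a move of 0.4 kcal/mol.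

Over 350 counted pairs, made of 307 reactions of this class, the median size of a barrier's move is 0.8 kcal/mol, that of a gap's move 0.2 kcal/mol; 0.4 kcal/mol or less holds for eight of ten gaps; counted over the 237 pairs whose gap is called in the gas phase: the same order in the conductor-like model of toluene in 224, the other order in none, too close to call in 13; this pair is one of those counted.

With a further pair of the class in view, the gap in the conductor-like model of toluene is estimated as the gap in the gas phase, plus or minus 0.4 kcal/mol in eight cases of ten; a barrier by itself moves by 0.8 kcal/mol in the median, at least twice as far as a gap (0.2 kcal/mol); these numbers are on the change of medium alone, not on how true the continuum model is.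

For this pair the gap's move is 0.4 kcal/mol: within the 0.4 kcal/mol of eight in ten; and the order stands: the lower barrier is the difluoromethyl member's in the gas phase and in the conductor-like model of toluene.

How often such an estimate holds was counted on some computed cases of the class; for further cases it may hold less often.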